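In `[CH2:9]=[CH:3][O:1][CH2:5][CH3:4]` the ether oxygen O1 carries two groups. On one side stands a vinyl group, C3 bonded to O1 and doubly bonded to the terminal methylene carbon C9. On the other side stands an ethyl group, with the methylene carbon C5 on O1 and the methyl carbon C4 at the end of the chain; H4 is one of the hydrogens on C4. The labelled reaction is `[CH3:4][CH2:5][O:1][CH:3]=[CH2:9]>>[CH2:4]=[CH2:5].[CH3:9][CH:3]=[O:1]`. Counting along H4, C4, C5, O1, C3 and C9 gives six atoms, and these make up the ring of the transition state. Within that ring C9-H4 forms, C4-H4 breaks and C5-O1 breaks. C5-C4 rises to a double bond and C3-O1 rises to a double bond, while C3-C9 drops to a single bond. The products are `C=C` and `CC=O`.

What would one expect from these structures alone? The forecaster reasoned that the six electrons of the ring would move through a single transition state, so that the path should run in one stage. It reasoned that an aliphatic bond from carbon to hydrogen and a strong single bond from carbon to oxygen would have to be given up. The forecaster thought that the new carbonyl group and the new bond to hydrogen would repay only part of this cost, and its guess for the barrier was set accordingly. On the sequence, the forecaster argued that the transfer of the light hydrogen should be the quicker motion, so that the bond from C4 to H4 was expected to change before the bond from C5 to O1. The forecaster assumed that splitting one molecule into two would cost energy, so the transition state should be late.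

Two conventions are needed to follow the path: the level is B3LYP-D3(BJ)/def2-SVP in the gas phase and the energies are given in electronic energy, unless something else is named; a barrier is counted from the minimum at the reactant end of the path. Furthermore, by bond order is meant the Wiberg bond order in the IAO basis.

The place to look at the start of the stretch is the gap between H4 and C9, beside the two bonds that must go: at 3% of the stretch of the path in which the bonds change the electronic energy at B3LYP-D3(BJ)/def2-SVP in the gas phase is 18.7 kcal/mol above the minimum at the reactant end of the path, with C9-H4 at 2.04 Å (bond order 0.03), C4-H4 at 1.10 Å (0.91), C5-O1 at 1.57 Å (0.86). The next thing to ask is where the top of the path stands, and the transition state lies at 58% of the stretch of the path in which the bonds change. For the height of that top the calculation gives a 44.8 kcal/mol barrier in electronic energy above the minimum at the reactant end of the path at B3LYP-D3(BJ)/def2-SVP in the gas phase. On the same geometries the calculation also gives a 49.9 kcal/mol barrier in electronic energy above the minimum at the reactant end of the path at ωB97M-V/def2-TZVP//B3LYP-D3(BJ)/def2-SVP in the gas phase. On the height, the blind forecast of 45.0 kcal/mol for the barrier in electronic energy above the minimum at the reactant end of the path at B3LYP-D3(BJ)/def2-SVP in the gas phase came out 0.2 kcal/mol too high, which counts as a hit. On the position, the blind forecast that the transition state would be late does not hold: judged by how far the bond changes have come, the transition state is central.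

How do the three bonds stand relative to each other at the top? The calculation finds that at the transition state, C5-O1 is further along than C4-H4, and that C5-O1 is further along than C9-H4 at the transition state. On the sequence along the whole path, the blind forecast that C4-H4 would change before C5-O1 along the path has the numbers leaning against it: they put C5-O1 ahead at the transition state, though not by enough on every measure for a firm call.

Beyond the top, the hydrogen and its two carbon neighbours are again the atoms to watch, along with the separation of C5 from O1: at 74% of the stretch of the path in which the bonds change the electronic energy at B3LYP-D3(BJ)/def2-SVP in the gas phase is 34.9 kcal/mol above the minimum at the reactant end of the path, with C9-H4 at 1.16 Å (bond order 0.75), C4-H4 at 1.70 Å (0.14), C5-O1 at 2.12 Å (0.15). As to the shape of the path, the blind forecast that the path would run in one stage holds: along the path the bonds change in one stage.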